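Let us start with what stands on the board: `c1cc([N+:9]([CH-:3][CH:1]=[CH2:2])=[CH2:7])ccn1>>c1cc([N:9]2[CH:3]=[CH:1][CH2:2][CH2:7]2)ccn1`. On the left, N9 carries a formal positive charge and three groups: a pyridine ring, joined through the ring carbon opposite the ring nitrogen; the methylene carbon C7, double-bonded to N9; and C3, which bears a formal negative charge. C3 in turn carries the vinyl group, C1 double-bonded to the methylene end C2. So both methylene ends, C7 and C2, sit at the two far ends of one chain through N9, C3 and C1.

The step drawn here, read from left to right, is a 1,5-electrocyclisation of a C-vinyl azomethine ylide.

The product on the right holds a five-membered ring. C7-C2 forms. No bond breaks as drawn. N9-C7 drops to a single bond, C1-C2 drops to a single bond, and C3-C1 rises to a double bond.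

Before we go on to the saddle point, a word on our terms: bond orders are Wiberg bond orders in the IAO basis and charges are IAO charges, at B3LYP-D3(BJ)/def2-SVP. Now the open questions. How close are the two methylene ends at the transition state? What do they carry in charge on the way there? How far has the new bond come, and where do the three other bonds stand at that point?

The calculation locates a saddle point with a single imaginary frequency of 389i cm-1. Its geometry has C7-C2 measuring 2.51 Å at the transition state, and the path ends with C7-C2 measuring 1.55 Å at the product end of the path.

On the charges, the path opens with C7 with a charge of -0.33 e at the reactant end of the path and C2 with a charge of -0.35 e. At the saddle point we read C7 with a charge of -0.28 e at the transition state and C2 with a charge of -0.33 e.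

Now the new bond, which stands at a C7-C2 bond order of 0.43. Put as progress, C7-C2 has made 30% of its change in bond order. Around it in the chain, the same structure has a C3-C1 bond order of 1.49, an N9-C7 bond order of 1.26 and a C1-C2 bond order of 1.47.

Where does that place the saddle point between the two ends? The transition state is early, and along the path the bonds change in one stage.

How high is the climb, then? For the energies, unless something else is named, an energy here is an electronic energy at ωB97X-D/def2-SVP on geometries from B3LYP-D3(BJ)/def2-SVP in the gas phase, and a barrier is counted from the reactant at its lowest located minimum. The calculation arrives at a barrier of 7.3 kcal/mol in electronic energy above the reactant at its lowest located minimum at ωB97X-D/def2-SVP//B3LYP-D3(BJ)/def2-SVP in the gas phase.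

And where does the step end? The two sides stand apart by a reaction energy of -55.1 kcal/mol in electronic energy between the separate, relaxed molecules of the two sides at ωB97X-D/def2-SVP//B3LYP-D3(BJ)/def2-SVP in the gas phase.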